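Problem: for the step `C=[C:2]([CH:4]=O)/[C:6](N)=[N:5]/O>>C=[C:2]=[C:6](N)[N:5](O)[CH:4]=O`, treated at B3LYP/def2-SVP on geometries from B3LYP-D3(BJ)/def2-SVP in the gas phase, what is the barrier as electronic energy, counted from the minimum at the reactant end of the path? How long is each forming or breaking bond at the transition state?

Solution. Read the structures. In `C=[C:2]([CH:4]=O)/[C:6](N)=[N:5]/O` the formyl carbon C4 sits on C2, and in `C=[C:2]=[C:6](N)[N:5](O)[CH:4]=O` it sits on N5. C2-C4 breaks and C4-N5 forms. C6-C2 rises to a double bond, which creates the allene, and C6-N5 drops to a single bond. The reacting atoms C2, C6, N5 and C4 form a ring of four atoms at the transition state.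

From the structures the forecaster expected a costly shift, reasoning that the migrating carbon must hold partial bonds to both ends with poor overlap, and that the amino group and the nitrogen lone pair should ease this only somewhat. It expected a roughly even migration, the breaking bond stretched beyond a single bond and the forming bond somewhat shorter than that, the lone pair engaging early.

On the energy, the blind forecast of 50.0 kcal/mol for the barrier in electronic energy above the minimum at the reactant end of the path at B3LYP/def2-SVP//B3LYP-D3(BJ)/def2-SVP in the gas phase came out 2.7 kcal/mol too low. On the forming bond, the blind forecast of 1.95 Å for C4-N5 at the transition state came out 0.44 Å too long. On the breaking bond, the forecast of 2.10 Å for C2-C4 came out 0.11 Å too long, which counts as a hit. At this level the saddle point has a single imaginary frequency of 359i cm-1, and C2-C4 makes up 96% of the motion in the imaginary mode.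

To sum up, the barrier is 52.7 kcal/mol in electronic energy, counted from the reactant, at B3LYP/def2-SVP in the gas phase. At the saddle point C4-N5 is 1.51 Å and C2-C4 is 1.99 Å.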